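Let us put the step on the board and read what is drawn: `C[C:5]#[C:2]C.c1ccc2c(c1)O[BH:6]O2>>C/[C:5](=[CH:2]\C)[B:6]1Oc2ccccc2O1`. C5 and C2 are joined by a triple bond, and each of them carries one methyl group. B6 carries H6 and two ring oxygens, and those two oxygens sit on a benzene ring. On the right of the arrow, B6 stands on C5 and the former H6 stands on C2, and the ring on B6 is drawn unchanged. So C5-B6 forms, C2-H6 forms and B6-H6 breaks. The step drawn here, read from left to right, is a hydroboration of an alkyne by a free monomeric borane, boron and hydrogen adding to one side over four centres.

From these structures the forecaster reasoned that the lone pairs of the two oxygens would feed the empty orbital on B6. It reasoned that B6 would then pull less on the electrons of the triple bond. It expected a weak complex of the two partners and a raised barrier. It judged that the two methyl groups would change the barrier little. The forecaster argued that B6 would reach toward C5 and that H6 would come along behind it. It reasoned that B6-H6 would have to stretch before H6 got near enough to C2 to bond. It expected B6-H6 to change before C2-H6. It pictured a central transition state. It expected the path to run in two stages, with boron engaging the triple bond and H6 migrating then.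

Some bookkeeping goes on the board now: what follows is electronic energy at B3LYP-D3(BJ)/def2-SVP in the gas phase wherever nothing else is named, with each barrier counted from the complex of the two partners. The bond orders are of Wiberg's kind, in the IAO basis.

We walk the path with our eyes on B6, C5, C2 and H6: 3% into the stretch of the path in which the bonds change, the electronic energy at B3LYP-D3(BJ)/def2-SVP in the gas phase stands at 16.5 kcal/mol above the complex of the two partners; C5-B6 is 2.35 Å long (bond order 0.16), C2-H6 is 2.32 Å long (0.00), B6-H6 is 1.20 Å long (0.93).

Where does the transition state lie? The transition state lies at 43% of the stretch of the path in which the bonds change. We look again at C5-B6, C2-H6 and B6-H6: 43% into the stretch of the path in which the bonds change, the electronic energy at B3LYP-D3(BJ)/def2-SVP in the gas phase stands at 32.5 kcal/mol above the complex of the two partners; C5-B6 is 1.68 Å long (bond order 0.61), C2-H6 is 1.65 Å long (0.20), B6-H6 is 1.27 Å long (0.64). How do these bonds stand against one another at the saddle? At the transition state, C5-B6 is further along than C2-H6, and at the transition state, B6-H6 is less advanced than C5-B6. The blind forecast that the transition state would be central does not hold: the three forming and breaking bonds have made 38% of their change in bond order at the transition state, on average: by that measure (under 40% early, over 60% late) it is early; where it lies on the way, in per cent of the stretch, is another measure.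

Do the three bonds change together or one after the other? C5-B6 is half changed at 39% of the stretch of the path in which the bonds change; B6-H6 is half changed at 49% of that stretch; C2-H6 is half changed at 52% of that stretch. As for B6-H6 against C2-H6, the blind forecast that B6-H6 would change before C2-H6 along the path stays open: the calculation does not settle it. The forecast that the path would run in two stages does not hold: the path runs in one stage.

How high is the saddle? The larger basis brings us a barrier of 33.5 kcal/mol in electronic energy above the complex of the two partners at ωB97M-V/def2-TZVP//B3LYP-D3(BJ)/def2-SVP in the gas phase. Beside it stands a barrier of 32.5 kcal/mol in electronic energy above the complex of the two partners at B3LYP-D3(BJ)/def2-SVP in the gas phase. The blind forecast of 27.0 kcal/mol for the barrier in electronic energy above the complex of the two partners at B3LYP-D3(BJ)/def2-SVP in the gas phase came out 5.5 kcal/mol too low.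

The point at 43% of the stretch of the path in which the bonds change is not the path's end: its energy stands 73.5 kcal/mol above the minimum at the product end of the path. The step comes out with a -41.0 kcal/mol reaction energy in electronic energy between the minima at the two ends of the path at B3LYP-D3(BJ)/def2-SVP in the gas phase.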